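`C1COC([C:4]2=[CH:8][C@@H:2]3CC[C@H:3]2[C:6]3=[O:5])O1`

The one position that varies is C4, the alkene carbon of a bridged ketone, and twelve groups are tried on it: chloro, trifluoromethyl, 4-pyridyl, propanoyl, bromo, nitro, cyanomethyl, phenyl, methoxycarbonyl, trifluoromethoxy, 4-(trifluoromethyl)phenyl and the ring with two oxygen atoms drawn in `[O:5]=[C:6]1[C@@H:3]2CC[C@H:2]1[CH:8]=[C:4]2C1OCCO1`. I make molecules for a living, so I start from the drawings.

The chloro member shows the skeleton, `[O:5]=[C:6]1[C@H:3]2CC[C@@H:2]1[CH:8]=[C:4]2Cl`. It is a six-membered carbon ring with a one-carbon bridge across it. The bridge is the ketone carbon C6, bonded to C2 and C3 and double-bonded to O5. All twelve members run the same step, drawn here for the chloro member: `Cl[C:4]1=[CH:8][C@H:2]2CC[C@@H:3]1[C:6]2=[O:5]>>[O+:5]#[C-:6].Cl[C:4]1=[CH:3]CC[CH:2]=[CH:8]1`. Two bonds break, C2-C6 and C3-C6, and C6 leaves with O5 as carbon monoxide, `[C-]#[O+]`. The ring left behind is a diene, `Cl[C:4]1=[CH:3]CC[CH:2]=[CH:8]1`: C2-C8 rises to a double bond, C4-C3 rises to a double bond, and C8-C4 drops to a single bond, while in the carbon monoxide C6-O5 rises to a triple bond.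

What differs is only the group on C4. C4 is bonded directly to C3 and reaches C2 only through C8. Sorted by the atom that joins each group to C4, the members fall into a few families. Chloro and bromo put a halogen atom straight on C4. Nitro joins through nitrogen, and trifluoromethoxy through oxygen. Propanoyl and methoxycarbonyl join through a carbonyl carbon. Trifluoromethyl, cyanomethyl and the ring with two oxygen atoms join through a saturated carbon. Phenyl, 4-pyridyl and 4-(trifluoromethyl)phenyl join through a carbon of a six-membered ring of their own. How high is the climb to lose carbon monoxide for each group, and what else changes from group to group along with it?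

A note on the numbers: barriers are counted from the minimum at the reactant end of the path; unless something else is named they are given in electronic energy, in the gas phase, at ωB97M-V/def2-TZVP//B3LYP-D3(BJ)/def2-SVP. Across the twelve groups, the calculation finds a range of 4.4 kcal/mol between the lowest and the highest value of the barrier in electronic energy above the minimum at the reactant end of the path at ωB97M-V/def2-TZVP//B3LYP-D3(BJ)/def2-SVP in the gas phase in the series. Within that span, the lowest barrier in electronic energy above the minimum at the reactant end of the path at ωB97M-V/def2-TZVP//B3LYP-D3(BJ)/def2-SVP in the gas phase in the series is 33.7 kcal/mol, for the nitro member. Put methoxycarbonyl beside trifluoromethoxy and the barrier in electronic energy above the minimum at the reactant end of the path at ωB97M-V/def2-TZVP//B3LYP-D3(BJ)/def2-SVP in the gas phase for the methoxycarbonyl member, 35.5 kcal/mol, and that for the trifluoromethoxy member, 35.9 kcal/mol, are about the same. Propanoyl goes next to bromo, and the barrier in electronic energy above the minimum at the reactant end of the path at ωB97M-V/def2-TZVP//B3LYP-D3(BJ)/def2-SVP in the gas phase for the propanoyl member, 36.3 kcal/mol, and that for the bromo member, 36.7 kcal/mol, are about the same. The saturated ring on C4 gives a barrier for the 1,3-dioxolan-2-yl member of 36.6 kcal/mol in electronic energy above the minimum at the reactant end of the path at ωB97M-V/def2-TZVP//B3LYP-D3(BJ)/def2-SVP in the gas phase. For chloro against trifluoromethyl, the barrier in electronic energy above the minimum at the reactant end of the path at ωB97M-V/def2-TZVP//B3LYP-D3(BJ)/def2-SVP in the gas phase for the chloro member, 36.8 kcal/mol, and that for the trifluoromethyl member, 36.8 kcal/mol, are about the same. The 4-pyridyl ring on C4 brings a barrier for the 4-pyridyl member of 37.8 kcal/mol in electronic energy above the minimum at the reactant end of the path at ωB97M-V/def2-TZVP//B3LYP-D3(BJ)/def2-SVP in the gas phase. The 4-(trifluoromethyl)phenyl ring brings a barrier for the 4-(trifluoromethyl)phenyl member of 37.8 kcal/mol in electronic energy above the minimum at the reactant end of the path at ωB97M-V/def2-TZVP//B3LYP-D3(BJ)/def2-SVP in the gas phase. That leaves cyanomethyl and phenyl, where the barrier in electronic energy above the minimum at the reactant end of the path at ωB97M-V/def2-TZVP//B3LYP-D3(BJ)/def2-SVP in the gas phase for the cyanomethyl member, 37.7 kcal/mol, and that for the phenyl member, 38.1 kcal/mol, are about the same.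

Now to the saddle point itself. The charges are IAO charges and the bond orders are of Wiberg's kind, in the IAO basis, at B3LYP-D3(BJ)/def2-SVP. Which of C2-C6 and C3-C6 has gone further at that point, and does the answer change with the family? In the calculation, the transition state is central in all twelve members. Take the nitro group on C4: C2-C6 at the transition state of the nitro member, 2.24 Å, is longer than C3-C6, 1.99 Å, and at the transition state of the nitro member, C2-C6 is further along than C3-C6. With a carbonyl carbon on C4, C2-C6 at the transition state of the propanoyl member, 2.27 Å, is longer than C3-C6, 1.99 Å, and at the transition state of the propanoyl member, C3-C6 is less advanced than C2-C6. With chlorine on C4, C2-C6 at the transition state of the chloro member, 2.11 Å, and C3-C6, 2.09 Å, are about the same, and at the transition state of the chloro member, C2-C6 and C3-C6 are about equally far along. For the group joined through oxygen, C2-C6 at the transition state of the trifluoromethoxy member, 2.09 Å, and C3-C6, 2.11 Å, are about the same, and at the transition state of the trifluoromethoxy member, C3-C6 and C2-C6 are about equally far along. Among the groups joined through a ring, C3-C6 at the transition state of the phenyl member, 2.03 Å, is shorter than C2-C6, 2.18 Å.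

C3 is the breaking carbon bonded directly to C4, and its charge is the next thing to read. The groups joined through a carbonyl carbon or through nitrogen show -0.07 e on C3 at the transition state of the propanoyl member, -0.08 e on C3 at the transition state of the methoxycarbonyl member and -0.09 e on C3 at the transition state of the nitro member. The halogen atoms and the oxygen link show -0.13 e on C3 at the transition state of the chloro member, -0.13 e on C3 at the transition state of the bromo member and -0.16 e on C3 at the transition state of the trifluoromethoxy member. The six-membered rings show -0.11 e on C3 at the transition state of the phenyl member, -0.11 e on C3 at the transition state of the 4-pyridyl member and -0.11 e on C3 at the transition state of the 4-(trifluoromethyl)phenyl member. The saturated carbon links show -0.10 e on C3 at the transition state of the trifluoromethyl member, -0.12 e on C3 at the transition state of the cyanomethyl member and -0.11 e on C3 at the transition state of the 1,3-dioxolan-2-yl member. Does the charge on C3 go along with the barrier here?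

Among the twelve members, in fifteen of the nineteen pairs that differ in both, the lower barrier in electronic energy above the minimum at the reactant end of the path at ωB97M-V/def2-TZVP//B3LYP-D3(BJ)/def2-SVP in the gas phase goes with the less negative charge on C3 at the transition state, in the other four with the more negative; in seventeen further pairs the barrier differs though that charge does not.

Now the reaction energies. In rising order of the reaction energy in electronic energy between the minima at the two ends of the path at ωB97M-V/def2-TZVP//B3LYP-D3(BJ)/def2-SVP in the gas phase: the nitro member, 2.3 kcal/mol, and the trifluoromethoxy member, 3.0 kcal/mol, about the same; the trifluoromethyl member, 4.1 kcal/mol, and the chloro member, 4.3 kcal/mol, and the methoxycarbonyl member, 4.4 kcal/mol, and the bromo member, 4.5 kcal/mol, and the cyanomethyl member, 4.6 kcal/mol, about the same; the 1,3-dioxolan-2-yl member, 5.7 kcal/mol, and the 4-(trifluoromethyl)phenyl member, 5.9 kcal/mol, and the 4-pyridyl member, 5.9 kcal/mol, and the propanoyl member, 5.9 kcal/mol, and the phenyl member, 6.5 kcal/mol, about the same. Does the reaction energy go along with the barrier here?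

Among the twelve members, in twenty-three of the twenty-five pairs that differ in both, the lower barrier in electronic energy above the minimum at the reactant end of the path at ωB97M-V/def2-TZVP//B3LYP-D3(BJ)/def2-SVP in the gas phase goes with the lower reaction energy between the minima at the two ends of the path, in the other two with the higher; in eleven further pairs the barrier differs though the reaction energy does not.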